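`C[C:6]1=[C:1](F)[CH2:7][N:3]=[N:4][CH2:8]1>>C[C:6]([C:1](F)=[CH2:7])=[CH2:8].[N:3]#[N:4]`

`C[C:6]1=[C:1](c2cccc(Cl)c2)[CH2:7][N:3]=[N:4][CH2:8]1>>C[C:6]([C:1](c1cccc(Cl)c1)=[CH2:7])=[CH2:8].[N:3]#[N:4]`

The two reactions drawn here belong to one class: read from left to right, each is a retro-Diels-Alder loss of dinitrogen from a 3,6-dihydropyridazine to a diene.

Same in the fluoro member and the 3-chlorophenyl member: a six-membered ring with two adjacent nitrogens. Going round it, N3 is double-bonded to N4, N4 is joined to the methylene carbon C8, C8 to C6, C6 is double-bonded to C1, C1 is joined to the methylene carbon C7, and C7 closes back to N3. C6 carries a methyl group in both.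

The bond changes are shared too. C7-N3 breaks and C8-N4 breaks in the same step, and the drawing shows no new bond between atoms that were unbonded. C7-C1 rises to a double bond, C6-C8 rises to a double bond, and C1-C6 drops to a single bond. N3-N4 ends up as a triple bond.

One group differs, the one on C1: a fluorine atom in the fluoro member, a 3-chlorophenyl group in the 3-chlorophenyl member. It sits directly on an atom whose drawn bonds to C7 and C6 change, and C1 is the neighbour of C7, which loses its bond to nitrogen.

The products are dinitrogen, made of N3 and N4, and an open-chain diene with C7 and C8 as its methylene ends, the methyl group on C6 and the varied group on C1.

Two barriers that lie 1.0 kcal/mol or less apart count as too close to call; either member's barrier starts from the reactant at its lowest located minimum; electronic energy and the level B3LYP-D3(BJ)/def2-SVP hold for every barrier here; each structure is the one optimised in the gas phase, and the solvent model is laid on it by a single point.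

The fluoro member's barrier stands at 10.7 kcal/mol and the 3-chlorophenyl member's at 11.7 kcal/mol in the gas phase: the two lie 1.0 kcal/mol apart, too close to call.

The fluoro member comes to a barrier of 12.5 kcal/mol in a conductor-like polarizable continuum model of acetonitrile, the 3-chlorophenyl member to one of 13.9 kcal/mol: the fluoro member has the lower one, by 1.4 kcal/mol.

The change from the gas phase to the conductor-like model of acetonitrile moves the fluoro member's barrier by +1.8 kcal/mol and the 3-chlorophenyl member's by +2.2 kcal/mol: the gap (the 3-chlorophenyl member's barrier less the fluoro member's) goes from +1.0 kcal/mol to +1.4 kcal/mol and so moves by 0.4 kcal/mol.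

Taking the counted pairs of the class together, 315 pairs of 253 reactions, by size, the median move is 1.9 kcal/mol for a barrier and 0.4 kcal/mol for a gap, and eight gaps of ten move by 0.8 kcal/mol or less; of the 144 pairs whose gap is called in the gas phase, the order is kept in the conductor-like model of acetonitrile by 124, turned round by 1 and too close to call for 19; this pair is among those counted.

With a further pair of the class in view, carry the gap over from the gas phase to the conductor-like model of acetonitrile unchanged and allow 0.8 kcal/mol, which covers eight cases of ten; a barrier by itself moves by 1.9 kcal/mol in the median, at least twice as far as a gap (0.4 kcal/mol); how true the continuum model is lies outside these numbers.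

With 0.4 kcal/mol, the move of this pair's gap lies within the 0.8 kcal/mol that eight of ten keep; and an order that cannot be called in the gas phase is called in the conductor-like model of acetonitrile: the lower barrier is the fluoro member's.

How often such an estimate holds was counted on some computed cases of the class; for further cases it may hold less often.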